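How much does the barrier for joining these two ketenes depend on the level of theory?

Start with what the structures show. In `CO[CH:2]=[C:3]=O` the methoxy group sits on C2, right beside the ketene carbon C3. In `CC(C)C=[C:6]=[O:8]` the ketene carbon C6 carries O8, and the carbon next to C6 bears the isopropyl group. Now look at `CO[C@H:2]1[C:3](=O)[O:8]/[C:6]1=C\C(C)C`. C2-C6 is a new bond, C3-O8 is a new bond, and C2, C3, O8 and C6 make up a four-membered ring. C2-C3 drops to a single bond, and C6-O8 drops to a single bond.

The step drawn here, read from left to right, is a [2+2] cycloaddition of two ketenes to a 4-alkylidene beta-lactone (the diketene type).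

The saddle point and the minima on both sides were optimised at B3LYP-D3(BJ)/def2-SVP, and every other level here is a single point on those geometries. Two questions are open. How high is the barrier at the geometry's own level, and what does each other level give?

What follows is electronic energy at B3LYP-D3(BJ)/def2-SVP in the gas phase wherever nothing else is named, with each barrier counted from the separated molecules. The climb to the saddle point comes out as a 12.1 kcal/mol barrier in electronic energy above the separated molecules at B3LYP-D3(BJ)/def2-SVP in the gas phase. For the whole step the calculation arrives at a -38.8 kcal/mol reaction energy in electronic energy between the separate, relaxed molecules of the two sides at B3LYP-D3(BJ)/def2-SVP in the gas phase.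

Take away the dispersion term and keep the basis set. That single point gives a 17.5 kcal/mol barrier in electronic energy above the separated molecules at B3LYP/def2-SVP//B3LYP-D3(BJ)/def2-SVP in the gas phase. Across the step it returns a -34.2 kcal/mol reaction energy in electronic energy between the separate, relaxed molecules of the two sides at B3LYP/def2-SVP//B3LYP-D3(BJ)/def2-SVP in the gas phase. At B3LYP-D3(BJ)/def2-SVP, in electronic energy, the D3(BJ) dispersion term lowers the barrier, counted from the separated molecules, by 5.4 kcal/mol.

Now put the dispersion term back and change the basis set. Here the calculation yields a 10.3 kcal/mol barrier in electronic energy above the separated molecules at B3LYP-D3(BJ)/6-31G(d)//B3LYP-D3(BJ)/def2-SVP in the gas phase. The step as a whole comes to a -40.7 kcal/mol reaction energy in electronic energy between the separate, relaxed molecules of the two sides at B3LYP-D3(BJ)/6-31G(d)//B3LYP-D3(BJ)/def2-SVP in the gas phase. In electronic energy in the gas phase, the change from B3LYP-D3(BJ)/def2-SVP to B3LYP-D3(BJ)/6-31G(d)//B3LYP-D3(BJ)/def2-SVP lowers the barrier, counted from the separated molecules, by 1.9 kcal/mol.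

What numbers come with a different functional, taken through three basis sets? The opening single point brings a 14.8 kcal/mol barrier in electronic energy above the separated molecules at ωB97X-D/def2-SVP//B3LYP-D3(BJ)/def2-SVP in the gas phase, along with a -44.0 kcal/mol reaction energy in electronic energy between the separate, relaxed molecules of the two sides at ωB97X-D/def2-SVP//B3LYP-D3(BJ)/def2-SVP in the gas phase. In electronic energy in the gas phase, the change from B3LYP-D3(BJ)/def2-SVP to ωB97X-D/def2-SVP//B3LYP-D3(BJ)/def2-SVP raises the barrier, counted from the separated molecules, by 2.7 kcal/mol.

The second basis set brings a 15.7 kcal/mol barrier in electronic energy above the separated molecules at ωB97X-D/6-311+G(d,p)//B3LYP-D3(BJ)/def2-SVP in the gas phase, along with a -38.3 kcal/mol reaction energy in electronic energy between the separate, relaxed molecules of the two sides at ωB97X-D/6-311+G(d,p)//B3LYP-D3(BJ)/def2-SVP in the gas phase. In electronic energy in the gas phase, the change from B3LYP-D3(BJ)/def2-SVP to ωB97X-D/6-311+G(d,p)//B3LYP-D3(BJ)/def2-SVP raises the barrier, counted from the separated molecules, by 3.5 kcal/mol.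

The third brings a 16.1 kcal/mol barrier in electronic energy above the separated molecules at ωB97X-D/def2-TZVP//B3LYP-D3(BJ)/def2-SVP in the gas phase, along with a -38.1 kcal/mol reaction energy in electronic energy between the separate, relaxed molecules of the two sides at ωB97X-D/def2-TZVP//B3LYP-D3(BJ)/def2-SVP in the gas phase. In electronic energy in the gas phase, the change from B3LYP-D3(BJ)/def2-SVP to ωB97X-D/def2-TZVP//B3LYP-D3(BJ)/def2-SVP raises the barrier, counted from the separated molecules, by 4.0 kcal/mol.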